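`Fc1c(F)c(F)c([C@H:9]([O:4][CH:7]=[CH2:8])[CH:5]=[CH2:3])c(F)c1F`

The ring to keep in view holds six atoms at the saddle point, C3, C5, C9, O4, C7 and C8, and the step is `Fc1c(F)c(F)c([C@H:9]([O:4][CH:7]=[CH2:8])[CH:5]=[CH2:3])c(F)c1F>>Fc1c(F)c(F)c(/[CH:9]=[CH:5]\[CH2:3][CH2:8][CH:7]=[O:4])c(F)c1F`. As drawn, from left to right, this step is a Claisen-type [3,3]-sigmatropic rearrangement of an allyl vinyl or allyl aryl ether, sulfide or amine. Reading the left side for myself: O4 links C9 to C7, and C7 carries a double bond to the methylene end C8. C9 also carries the pentafluorophenyl group and C5, and C5 is double-bonded to the methylene end C3. Now the right side: C8-C3 is a new bond, and O4-C9 breaks. C7-O4 rises to a double bond, which makes the aldehyde end of the product. C9-C5 rises to a double bond as well. C8-C7 drops to a single bond, and so does C5-C3.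

The saddle point and the minima on both sides were optimised at B3LYP-D3(BJ)/def2-SVP, and the six ring atoms at that saddle point form a chair. Every other level in these notes is a single point on those geometries. Still open for me: how high is the barrier, and how far does the number differ from one level to the next? Does the reaction energy differ as well?

The level is B3LYP-D3(BJ)/def2-SVP in the gas phase, the energies are given in electronic energy and a barrier is counted from the reactant at its lowest located minimum, unless something else is named. Start with the geometry's own level, then. The calculation gives a barrier of 28.3 kcal/mol in electronic energy above the reactant at its lowest located minimum at B3LYP-D3(BJ)/def2-SVP in the gas phase. For the overall change, I write down a reaction energy that comes to -20.7 kcal/mol in electronic energy between the reactant and the product, each at its lowest located minimum at B3LYP-D3(BJ)/def2-SVP in the gas phase.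

Next, the functional stays and the basis set changes. Single points on those geometries yield a barrier of 26.6 kcal/mol in electronic energy above the reactant at its lowest located minimum at B3LYP-D3(BJ)/def2-TZVP//B3LYP-D3(BJ)/def2-SVP in the gas phase. Beside it goes a reaction energy that comes to -20.7 kcal/mol in electronic energy between the reactant and the product, each at its lowest located minimum at B3LYP-D3(BJ)/def2-TZVP//B3LYP-D3(BJ)/def2-SVP in the gas phase. Against the geometry's own level, from B3LYP-D3(BJ)/def2-SVP to B3LYP-D3(BJ)/def2-TZVP//B3LYP-D3(BJ)/def2-SVP the barrier, counted from the reactant at its lowest located minimum, falls by 1.7 kcal/mol; both barriers are in electronic energy in the gas phase.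

Now the basis set stays and the functional changes. Single points on the same geometries yield a barrier of 34.5 kcal/mol in electronic energy above the reactant at its lowest located minimum at ωB97X-D/def2-TZVP//B3LYP-D3(BJ)/def2-SVP in the gas phase. For the overall change, my notes get a reaction energy that comes to -21.6 kcal/mol in electronic energy between the reactant and the product, each at its lowest located minimum at ωB97X-D/def2-TZVP//B3LYP-D3(BJ)/def2-SVP in the gas phase. Against the geometry's own level again, from B3LYP-D3(BJ)/def2-SVP to ωB97X-D/def2-TZVP//B3LYP-D3(BJ)/def2-SVP the barrier, counted from the reactant at its lowest located minimum, rises by 6.2 kcal/mol; both barriers are in electronic energy in the gas phase.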